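In `Clc1cccc(-c2cc[c:7]([N+:2]#[C-:5])cc2)c1>>Clc1cccc(-c2cc[c:7]([C:5]#[N:2])cc2)c1` one bond has to be made, C7-C5, and one has to be broken, C7-N2. The step drawn here, read from left to right, is a rearrangement of an isocyanide to a nitrile. The reactant, `[C-:5]#[N+:2][c:7]1ccc(-c2cccc(Cl)c2)cc1`, is a biphenyl: two six-membered carbon rings joined by a single bond between one ring carbon of each. One ring carries a chlorine atom meta to that link, and each ring also bears four hydrogen atoms. The other ring carries the isocyano group at C7, para to the link. C7 is a ring carbon whose two ring neighbours each carry a hydrogen atom. In the reactant its third partner is N2. That nitrogen has two partners, C7 and C5, and it is triple-bonded to C5. C5 is the terminal atom of the group, with N2 as its sole partner. As drawn, N2 bears a positive formal charge and C5 a negative one. The product, `[N:2]#[C:5][c:7]1ccc(-c2cccc(Cl)c2)cc1`, is an isomer of the reactant and carries a cyano group at C7. Here the third partner of C7 is C5. This carbon has two partners, C7 and N2, and it is triple-bonded to N2. N2 is the terminal atom of the group, with C5 as its sole partner. The product as drawn carries no formal charge on any atom. A reaction energy is the difference between the reactant and the product, each at its lowest located minimum; the geometries come from B3LYP-D3(BJ)/def2-SVP and stay the same at both levels; the energies are electronic, in the gas phase. From B3LYP-D3(BJ)/def2-SVP to ωB97M-V/def2-TZVP this step's reaction energy goes from -19.3 kcal/mol to -19.8 kcal/mol: the reaction energy shifts by -0.5 kcal/mol. For this class (192 counted steps), the median shift is -0.5 kcal/mol and eight of ten fall between -0.6 kcal/mol and -0.3 kcal/mol; this step, one of those counted, lies inside that span. As to a further step of the class, its reaction energy at B3LYP-D3(BJ)/def2-SVP less 0.5 kcal/mol stands for the one at ωB97M-V/def2-TZVP, with a margin of 0.2 kcal/mol, as far as that span reaches from the median; such a margin covers the move from one level to the other and says nothing of the error left at the second. On this step -19.3 kcal/mol less 0.5 kcal/mol gives -19.8 kcal/mol, which is the value computed at ωB97M-V/def2-TZVP to the tenth.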